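In the ring `O=c1o[cH:5][cH:3][cH:6][c:4]1C(F)(F)F`, C4 carries the trifluoromethyl group and is bonded to the ring carbonyl carbon, while C5 carries a hydrogen and is bonded to the ring oxygen. The alkyne `CC(C)(C)[C:2]#[CH:1]` has a terminal carbon, C1, and an inner carbon, C2, which bears the tert-butyl group. In `CS[C:2]#[CH:1]` the methylthio group stands on C2 instead. The reaction as drawn for the tert-butyl member is `O=c1o[cH:5][cH:3][cH:6][c:4]1C(F)(F)F.CC(C)(C)[C:2]#[CH:1]>>CC(C)(C)[C:2]1=[CH:1][C@H:5]2OC(=O)[C@:4]1(C(F)(F)F)[CH:6]=[CH:3]2`. Two bonds form, C4-C2 and C5-C1. The group that varies therefore sits directly on an atom that gains a bond, and that bond goes to the substituted carbon C4.

The forecaster reasoned that the sulfur lone pair would push electron density into the triple bond. It expected this to shrink the gap between the highest occupied orbital of the alkyne and the low-lying unoccupied orbital of the ring. The tert-butyl group was expected to do nothing comparable. The forecaster also argued that the tert-butyl group would add to the barrier as C2 approached a C4 loaded with the trifluoromethyl group and the ring carbonyl. The slender methylthio group was expected to rotate away. Both effects should favour the methylthio member, by a gap clearly outside the noise of the method.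

Energies are given in electronic energy at ωB97M-V/def2-TZVP//B3LYP-D3(BJ)/def2-SVP in the gas phase, unless something else is named, and a barrier is counted from the separated molecules. For the order of the two members, the blind forecast that the methylthio member would have the lower barrier holds: the barrier in electronic energy above the separated molecules at ωB97M-V/def2-TZVP//B3LYP-D3(BJ)/def2-SVP in the gas phase for the methylthio member, 23.2 kcal/mol, is lower than that for the tert-butyl member, 26.0 kcal/mol. The blind forecast of 4.0 kcal/mol for the gap by which the methylthio member would lie below the other, both barriers taken in electronic energy above the separated molecules at ωB97M-V/def2-TZVP//B3LYP-D3(BJ)/def2-SVP in the gas phase, came out 1.2 kcal/mol too large, which counts as a hit. Set side by side, the barrier in electronic energy above the separated molecules at ωB97M-V/def2-TZVP//B3LYP-D3(BJ)/def2-SVP in the gas phase of the methylthio member lies 2.8 kcal/mol below that of the tert-butyl member.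

The transition states come next. By bond order is meant the Wiberg bond order in the IAO basis, by charge the IAO charge, at B3LYP-D3(BJ)/def2-SVP. The bond at the varied carbon is C4-C2, and the share of its change in bond order that C4-C2 has made at the transition state of the methylthio member, 13%, is smaller than that at the transition state of the tert-butyl member, 20%. The other new bond is C5-C1: C5-C1 is further along than C4-C2 at the transition state of the tert-butyl member, and at the transition state of the methylthio member, C4-C2 is less advanced than C5-C1. The two members are about the same in the share of its change in bond order that C5-C1 has made and the charge on C5, all at the transition state. At C2, the carbon that carries the varied group, the charge on C2 at the transition state of the tert-butyl member, 0.05 e, is more positive than that at the transition state of the methylthio member, -0.16 e. At its alkyne neighbour, the charge on C1 at the transition state of the methylthio member, -0.19 e, is more positive than that at the transition state of the tert-butyl member, -0.23 e. The ring carbon C4 shows a charge of -0.17 e on C4 at the transition state of the tert-butyl member, beside a charge of -0.19 e on C4 at the transition state of the methylthio member. Along the path, the transition state is early in both members. At the end of the step, the reaction energy in electronic energy between the separate, relaxed molecules of the two sides at ωB97M-V/def2-TZVP//B3LYP-D3(BJ)/def2-SVP in the gas phase for the methylthio member, -37.3 kcal/mol, is lower than that for the tert-butyl member, -32.1 kcal/mol. A second pair of barriers comes from the method of the geometries: the barrier in electronic energy above the separated molecules at B3LYP-D3(BJ)/def2-SVP in the gas phase for the methylthio member, 14.7 kcal/mol, is lower than that for the tert-butyl member, 18.9 kcal/mol.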